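Question: how high is the barrier of the step `[H]/N=C1/CCC[CH2:5][O:4]1>>[H][H].[H]/N=C1/CCC[C-:5]=[O+:4]1`?

Answer: C5 is a methylene carbon of a six-membered ring. It bears H5a and H5b, and its ring neighbours are O4 and another methylene group. O4 is the ring oxygen, and its second neighbour is the ring carbon that carries the exocyclic imine group, a nitrogen with one hydrogen on it. Steps of two public data sets, computed anew, with the same pattern of forming, breaking and order-changing bonds between the same elements make up its class.

The reactant is a neutral molecule drawn with no formal charge. Counting round its ring from O4 gives the imine-bearing carbon, three methylene groups and C5, so the ring has six atoms, five of them carbon and one oxygen. Both departing hydrogens stand on the same carbon, C5. Of the hydrogens in the reactant, H5a and H5b alone change their bonds; the hydrogen on the nitrogen and the six hydrogens of the three methylene groups stay where they are drawn.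

Two bonds break, C5-H5a and C5-H5b. One bond forms, H5a-H5b. One product is dihydrogen, `[H][H]`, made of these two atoms and nothing else. The C5-O4 bond rises to a double bond. At the saddle point, three of the four named atoms, C5, H5a and H5b, form a ring, and C5-O4 lies outside it.

The other product, `[H]/N=C1/CCC[C-:5]=[O+:4]1`, keeps the six-membered ring. New in it are the double bond between C5 and O4, a formal negative charge on C5, which now bears no hydrogen, and a formal positive charge on O4. The carbon-nitrogen double bond is drawn alike on both sides.

On geometries from B3LYP-D3(BJ)/def2-SVP throughout: electronic energies in the gas phase, with barriers from the minimum at the reactant end of the path. 92.3 kcal/mol at B3LYP/def2-SVP, 91.6 kcal/mol at B3LYP-D3(BJ)/def2-SVP: this step's barrier moves by -0.7 kcal/mol between the two. Its class, 75 steps computed alike, has a median of -0.7 kcal/mol for that change, with eight of ten from -0.9 kcal/mol to -0.5 kcal/mol: this step lies inside that span. Add the class's median to a barrier at B3LYP/def2-SVP: in eight of ten or more of these steps the sum lay within 0.2 kcal/mol of the barrier at B3LYP-D3(BJ)/def2-SVP; on a next step of the class allow for as much. On this step itself 92.3 kcal/mol with the median added gives 91.6 kcal/mol, 0.0 kcal/mol from the 91.6 kcal/mol at B3LYP-D3(BJ)/def2-SVP: within that allowance; without the median added the miss is 0.7 kcal/mol; this step is one of the 75 steps counted.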